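On seeing `O=[S:3](c1ccoc1)c1ccoc1.C[C:4](=[O:5])[O:2][OH:9]>>O=[S:3](c1ccoc1)(c1ccoc1)=[O:9].C[C:4]([OH:5])=[O:2]`, the forecaster thought of a single oxygen passing to sulfur while the hydrogen moved over to the carbonyl oxygen.

As drawn, from left to right, this step is an oxidation of a sulfoxide to a sulfone by a peracid.

Partner A is `O=[S:3](c1ccoc1)c1ccoc1`, which bears S3, and partner B is `C[C:4](=[O:5])[O:2][OH:9]`, which bears O2, C4, O5, H9 and O9.

The drawn structures say which atoms are involved. S3 bears one oxygen and two furan rings, and O9 is its second oxygen in the product as drawn. In partner B a chain runs from C4 through O2 and O9 to H9, and O5 is double-bonded to C4. Two bonds must form, S3-O9 and H9-O5, and two must break, O9-O2 and O9-H9. In the acid as drawn, O5 carries the former H9. There O2-C4 rises to a double bond and C4-O5 drops to a single bond.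

How hard should this step be? The forecaster reasoned that the sulfinyl oxygen would withdraw density from sulfur. That should leave S3 a weaker nucleophile than the sulfur of a sulfide. The forecaster concluded that the step should be slow, and its barrier was guessed on those grounds of weak nucleophilicity.

What should happen to the peroxide link at the transition state? The forecaster argued that cleavage of the weak O9-O2 bond would be the main electronic event. That bond should therefore be clearly stretched at the saddle point, while S3-O9 should still be incomplete.

Where should the hydrogen be at that moment? The forecaster expected H9 to stay largely on O9. The proton shift should trail the oxygen transfer, and O9-H9 should be only slightly stretched.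

Where on the path should the saddle point lie? The forecaster reasoned that a strong sulfur-oxygen bond would form at the cost of a weak peroxide bond. It concluded that the step should release a great deal of energy and that the transition state should be early.

Now the calculation, which locates a saddle point with a single imaginary frequency of 346i cm-1. How far has the peroxide link opened there? The optimised structures have an O9-O2 distance of 1.43 Å at the reactant end of the path and an O9-O2 distance of 1.79 Å at the transition state. The forecast of 1.85 Å for O9-O2 is 0.06 Å longer than the calculated value and counts as a hit.

And the link from H9 to O9? The same two points have an O9-H9 distance of 0.99 Å at the reactant end of the path and an O9-H9 distance of 1.01 Å at the transition state. The forecast of 1.02 Å for O9-H9 is 0.01 Å longer than the calculated value and counts as a hit. H9-O5 at the transition state, 1.68 Å, is longer than O9-H9, 1.01 Å.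

How close has sulfur come to its new oxygen? The new link shows an S3-O9 distance of 2.10 Å at the transition state, and then an S3-O9 distance of 1.48 Å at the product end of the path.

How far has each bond come in electronic terms? For this question, by bond order is meant the Wiberg bond order in the IAO basis, by charge the IAO charge, at B3LYP-D3(BJ)/def2-SVP. The bond order of O9-H9 at the transition state, 0.72, is larger than that of O9-O2, 0.52, and the bond order of S3-O9 at the transition state, 0.33, is larger than that of H9-O5, 0.13. Inside the acetyl unit the saddle point shows an O2-C4 bond order of 1.26 at the transition state and a C4-O5 bond order of 1.63. O9-O2 has made 46% of its change in bond order, and S3-O9 has made 30% of its change in bond order. H9-O5 has made 9% of its change in bond order, and O9-H9 has made 6% of its change in bond order. The four forming and breaking bonds have made 23% of their change in bond order on average. The blind forecast that the transition state would be early holds: this is an early transition state.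

In what sequence do the bonds move? Along the path the bonds change in one stage. Along the path O9-O2 changes before S3-O9, and along the path S3-O9 changes before H9-O5. Along the path H9-O5 and O9-H9 change together. The motion across the saddle point tells the same question from the vibration: of the stretching of the four forming and breaking bonds in the imaginary mode, O9-O2 makes up 55%, and of the stretching of the four forming and breaking bonds in the imaginary mode, S3-O9 makes up 43%.

Where does the charge go? Partner A has given up 0.39 e of charge at the transition state, and partner B has taken up 0.39 e of charge at the transition state. The sulfur centre has 1.13 e on S3 at the reactant end of the path against 1.35 e on S3 at the transition state. The acetyl side of the peroxide has -0.16 e on O2 at the reactant end of the path against -0.34 e on O2 at the transition state.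

Which pairing of frontier orbitals lies closer? The gap from the HOMO of partner A to the LUMO of partner B at B3LYP-D3(BJ)/def2-SVP, 5.9 eV, is smaller than the gap from the HOMO of partner B to the LUMO of partner A at B3LYP-D3(BJ)/def2-SVP, 7.2 eV.

What energy is at stake? From here on, energies are given in enthalpy at ωB97M-V/def2-TZVP//B3LYP-D3(BJ)/def2-SVP in the gas phase, unless something else is named, and a barrier is counted from the complex of the two partners. The step comes with a reaction energy of -76.3 kcal/mol in enthalpy between the minima at the two ends of the path at ωB97M-V/def2-TZVP//B3LYP-D3(BJ)/def2-SVP in the gas phase.

How high is the barrier? On the geometries optimised at B3LYP-D3(BJ)/def2-SVP, the saddle point's and those of the minima on both sides, the barrier in enthalpy above the complex of the two partners in the gas phase comes to 12.1 kcal/mol at B3LYP-D3(BJ)/def2-SVP, 24.6 kcal/mol at M06-2X/6-311+G(d,p), 13.2 kcal/mol at PBE0-D3(BJ)/def2-TZVP, 21.8 kcal/mol at ωB97X-D/def2-SVP and 21.3 kcal/mol at ωB97M-V/def2-TZVP. The blind forecast of 28.0 kcal/mol for the barrier in enthalpy above the complex of the two partners at ωB97M-V/def2-TZVP//B3LYP-D3(BJ)/def2-SVP in the gas phase lies 6.7 kcal/mol over the calculated value.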